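As drawn, the reactant `N#Cc1ccc(/[CH:5]=[CH:4]\[O:2][CH2:8][CH:7]=[CH2:9])cc1` carries three groups around its reacting atoms. C5 bears the ring that holds the cyano group, C4 is joined to the ether oxygen O2, and O2 is joined to the methylene carbon C8 of an allyl chain that runs on through C7 to the terminal carbon C9. In the product `N#Cc1ccc([C@H:5]([CH2:9][CH:7]=[CH2:8])[CH:4]=[O:2])cc1` the new bond C5-C9 forms and O2-C8 breaks. C4-O2 rises to a double bond and C5-C4 drops to a single bond. In the allyl part, C8-C7 rises to a double bond and C7-C9 drops to a single bond. At the saddle point the reacting atoms form a ring of six atoms, in a chair shape.

From the structures alone, the forecaster reasoned that the double bond next to the ring would give up its conjugation with that ring once C5 becomes saturated. It expected the step to release less energy than the unsubstituted parent rearrangement would. For the barrier, the forecaster argued that the ring on C5 should stabilise a transition state with some negative character at C5, and that the cyano group should help to spread it. The forecaster thought that the cis arrangement on the enol ether would place the ring pseudoaxially on the chair and would cancel part of this gain. The barrier was expected to lie somewhat below that of the parent system.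

Before any energy is quoted its convention has to be fixed: energies are given in electronic energy at ωB97M-V/def2-TZVP//B3LYP-D3(BJ)/def2-SVP in the gas phase, unless something else is named, and a barrier is counted from the reactant at its lowest located minimum. Under this convention the rearrangement has a barrier in electronic energy above the reactant at its lowest located minimum at ωB97M-V/def2-TZVP//B3LYP-D3(BJ)/def2-SVP in the gas phase that comes to 31.7 kcal/mol. The blind forecast of 28.0 kcal/mol for the barrier in electronic energy above the reactant at its lowest located minimum at ωB97M-V/def2-TZVP//B3LYP-D3(BJ)/def2-SVP in the gas phase was 3.7 kcal/mol too low. For the balance between the two sides, the calculation finds a reaction energy in electronic energy between the separate, relaxed molecules of the two sides at ωB97M-V/def2-TZVP//B3LYP-D3(BJ)/def2-SVP in the gas phase that comes to -14.2 kcal/mol. On this second quantity, the blind forecast of -14.0 kcal/mol for the reaction energy in electronic energy between the separate, relaxed molecules of the two sides at ωB97M-V/def2-TZVP//B3LYP-D3(BJ)/def2-SVP in the gas phase was 0.2 kcal/mol too high, which counts as a hit.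

A second starting point of the count is available, and from it the same saddle point shows a barrier in electronic energy above the minimum at the reactant end of the path at ωB97M-V/def2-TZVP//B3LYP-D3(BJ)/def2-SVP in the gas phase that comes to 31.7 kcal/mol.

What remains is the level of theory applied to unchanged geometries: with the saddle point and the minima on both sides kept as optimised at B3LYP-D3(BJ)/def2-SVP, the barrier in electronic energy above the reactant at its lowest located minimum in the gas phase comes to 25.7 kcal/mol at B3LYP-D3(BJ)/def2-SVP, 29.5 kcal/mol at B3LYP/6-31G(d), 29.2 kcal/mol at PBE0-D3(BJ)/def2-SVP, 32.8 kcal/mol at ωB97X-D/def2-SVP and 31.7 kcal/mol at ωB97M-V/def2-TZVP. Each alternative can also be set against the geometry's own level. Going from B3LYP-D3(BJ)/def2-SVP to B3LYP/6-31G(d)//B3LYP-D3(BJ)/def2-SVP, in electronic energy in the gas phase, raises the barrier, counted from the reactant at its lowest located minimum, by 3.7 kcal/mol. Going from B3LYP-D3(BJ)/def2-SVP to PBE0-D3(BJ)/def2-SVP//B3LYP-D3(BJ)/def2-SVP, in electronic energy in the gas phase, raises the barrier, counted from the reactant at its lowest located minimum, by 3.4 kcal/mol. Finally, going from B3LYP-D3(BJ)/def2-SVP to ωB97X-D/def2-SVP//B3LYP-D3(BJ)/def2-SVP, in electronic energy in the gas phase, raises the barrier, counted from the reactant at its lowest located minimum, by 7.1 kcal/mol.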